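What sits on the reacting atoms of this step, `CS[C:6](=[S:3])[O:5][c:7]1ccc(C2CC2)cc1>>CS[C:6]([S:3][c:7]1ccc(C2CC2)cc1)=[O:5]`?

As drawn, from left to right, this step is a 1,3 shift of an aryl group from oxygen to sulfur in O-aryl thiono compounds.

In the reactant, the thiocarbonyl carbon C6 has three neighbours: S3 by a double bond, O5 by a single bond, and the sulfur of a methylthio group. S3 is terminal and bonded to C6 alone. O5 links C6 to C7, a carbon of a benzene ring. Both ring positions next to C7 carry hydrogen, and the ring carbon para to C7 bears a cyclopropyl group. No formal charge is drawn on any atom.

Which bonds change between these atoms? C7-S3 forms, and C7-O5 breaks. O5-C6 rises to a double bond, and C6-S3 drops to a single bond.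

What is new in the product? O5 is a terminal carbonyl oxygen on C6. S3 is a bridge between C6 and the ring carbon C7, which bears sulfur in place of oxygen.

Counted from the reactant at its lowest located minimum: electronic energies, gas phase, geometries from B3LYP-D3(BJ)/def2-SVP throughout. At B3LYP-D3(BJ)/def2-SVP this step's barrier is 41.1 kcal/mol, at B3LYP-D3(BJ)/def2-TZVP 38.8 kcal/mol: a move by -2.3 kcal/mol. The moves of 253 steps computed alike in its class have the median -2.3 kcal/mol; the middle eight tenths reach from -2.5 kcal/mol to -1.9 kcal/mol: this step lies inside that span. Take what B3LYP-D3(BJ)/def2-SVP gives for the barrier of a next step computed alike, add the class's median, and the result estimates the B3LYP-D3(BJ)/def2-TZVP barrier within an allowance of 0.4 kcal/mol: among the steps counted the allowance covered eight of ten or more. The bare distance between this step's two barriers is 2.3 kcal/mol; adding the median gives 38.8 kcal/mol and leaves 0.0 kcal/mol: within the allowance. This step belongs to the 253 steps counted.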